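`CC(=O)O[C:1]([CH-:6][N+:10]#[C:8]C)=[C:3](C)[CH3:9]>>CC(=O)O/[C:1](=[CH:6]/[N:10]=[CH:8]/C)[C:3](C)=[CH2:9]`

`C[C:8]#[N+:10][CH-:6][C:1](C#N)=[C:3](C)[CH3:9]>>C/[CH:8]=[N:10]/[CH:6]=[C:1](/C#N)[C:3](C)=[CH2:9]`

The two reactions drawn here belong to one class: read from left to right, each is a [1,6] shift of hydrogen from a methyl group, cis to the dipole on the far carbon of the vinyl group, to the nitrile carbon of a C-vinyl nitrile ylide, giving a 2-azatriene.

What stays the same in both reactions is the chain of atoms and the hydrogen that travels along it. Each reactant, in the acetoxy member and in the cyano member alike, has a methyl group, C9, on C3, and C3 is double-bonded to C1; C1 is joined to C6, C6 to N10, and N10 is triple-bonded to C8, which carries a further methyl group. As drawn, N10 bears a formal positive charge and C6 a formal negative one. C3 also holds a second methyl group, unchanged in the drawing. One bond breaks, H9-C9, and one forms, H9-C8. C9-C3 rises to a double bond, C3-C1 drops to a single bond, and C1-C6 rises to a double bond. The one group that differs stands on C1: an acetoxy group, joined through oxygen, in the acetoxy member, and a cyano group, joined through carbon, in the cyano member. C1 is neither end of the hydrogen shift: it lies next to C3 and C6, two bonds from C9 and three bonds from C8. Each product is a neutral open chain with double bonds from C9 to C3, from C1 to C6 and from N10 to C8, and it keeps its group on C1.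

The two barriers have the same kind of zero: the reactant at its lowest located minimum; every barrier below is an electronic energy in the gas phase; which barrier is the lower is said only for gaps over 1.0 kcal/mol; the energies at both levels rest on the geometries optimised at B3LYP-D3(BJ)/def2-SVP.

The barriers at B3LYP-D3(BJ)/def2-SVP are 13.0 kcal/mol for the acetoxy member and 12.1 kcal/mol for the cyano member, a gap of 0.9 kcal/mol: too close to call.

At B3LYP-D3(BJ)/def2-TZVP the calculation gives 14.5 kcal/mol for the acetoxy member and 13.2 kcal/mol for the cyano member; between the two lies a gap of 1.3 kcal/mol, the cyano member being the lower.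

With the change of level the acetoxy member's barrier moves by +1.5 kcal/mol and the cyano member's by +1.1 kcal/mol; taken as the cyano member's barrier less the acetoxy member's, the gap is -0.9 kcal/mol at B3LYP-D3(BJ)/def2-SVP and -1.3 kcal/mol at B3LYP-D3(BJ)/def2-TZVP, a move of 0.4 kcal/mol.

Across 123 counted pairs of 113 reactions in this class, a gap moves by 0.3 kcal/mol in the median where a barrier moves by 1.3 kcal/mol (sizes alone), and by 0.6 kcal/mol or less in eight pairs of ten; taken over the 40 pairs whose gap is called at B3LYP-D3(BJ)/def2-SVP: the same order at B3LYP-D3(BJ)/def2-TZVP in 31, the other order in none, too close to call in 9; this pair is among those counted.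

When a further pair of the class is taken up, the gap at B3LYP-D3(BJ)/def2-SVP carries over to B3LYP-D3(BJ)/def2-TZVP as it is, within 0.6 kcal/mol in eight cases of ten; the barriers themselves move at least twice as far: 1.3 kcal/mol in the median against 0.3 kcal/mol; these numbers are on the change of level alone, not on how true either level is.

This pair's own move of the gap, 0.4 kcal/mol, lies within the 0.6 kcal/mol that covers eight cases of ten; at B3LYP-D3(BJ)/def2-SVP the two are too close to call; at B3LYP-D3(BJ)/def2-TZVP the cyano member has the lower barrier.

How often such an estimate holds was counted on some computed cases of the class; for further cases it may hold less often.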